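The forecaster could see only the drawn structures, the list of bonds that change, and the method to be used; it had no energy, no length and no bond order from the calculation. The reaction is `CC(=O)[C:7]#[N+:4][O-:2].C[C:6]#[C:8]C(F)(F)F>>CC(=O)[c:7]1[n:4][o:2][c:8](C(F)(F)F)[c:6]1C`, and partner A is `CC(=O)[C:7]#[N+:4][O-:2]`, which bears O2, N4 and C7, and partner B is `C[C:6]#[C:8]C(F)(F)F`, which bears C6 and C8. As drawn, an acetyl group sits on C7 and a formal negative charge on O2, next to the formally positive N4. In the other molecule C6 carries a methyl group and C8 a trifluoromethyl group. Two bonds form, C7-C6 and O2-C8, so a five-membered ring of one oxygen, one nitrogen and three carbons closes in the product.

The forecaster pictured a single transition state in which both new bonds are made. The forecaster reasoned that the acetyl group would pull density out of one partner and that the trifluoromethyl group would do the same to the other. To the forecaster such a pair was badly paired in its frontier orbitals, so the barrier should stand above that of a plainer pair. The forecaster argued that a strong release of energy on ring closure should keep the barrier within moderate bounds. For the geometry, the forecaster thought that the carbon end of the three-atom unit would bind more tightly at the transition state than the oxygen end. It reasoned that the oxygen is less polarizable and that the trifluoromethyl group would keep it at a distance, so the carbon-oxygen contact was expected to stay the longer of the two. On the position of the transition state, the forecaster judged that the energy release and the raised barrier would pull in opposite directions. The forecaster concluded that the forming distances should lie about midway between a contact of unbonded atoms and the final ring bonds, and that the transition state should be called central.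

The geometry comes first. In the optimised saddle point the reacting atoms form a ring of five atoms, and the structure has a single imaginary frequency of 390i cm-1. The carbon-carbon contact appears as C7-C6 at 2.27 Å at the transition state; the forecast of 2.20 Å for C7-C6 was 0.07 Å too short, which counts as a hit. The carbon-oxygen contact appears as O2-C8 at 2.32 Å. For this second distance, the forecast of 2.35 Å for O2-C8 was 0.03 Å too long, which counts as a hit. At the other end of the path the calculation has C7-C6 at 1.44 Å at the product end of the path and O2-C8 at 1.35 Å.

The frontier orbitals of the separate molecules can be set side by side: the gap from the HOMO of partner B to the LUMO of partner A at B3LYP-D3(BJ)/def2-SVP, 5.9 eV, is smaller than the gap from the HOMO of partner A to the LUMO of partner B at B3LYP-D3(BJ)/def2-SVP, 7.7 eV. One definition is required at this point: by bond order is meant the Wiberg bond order in the IAO basis, by charge the IAO charge, at B3LYP-D3(BJ)/def2-SVP. The division of charge at the saddle point is a net charge of 0.00 e on partner A at the transition state and a net charge of 0.00 e on partner B at the transition state.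

Next comes the energy, and a convention is needed for it: what follows is electronic energy at B3LYP-D3(BJ)/def2-TZVP on geometries from B3LYP-D3(BJ)/def2-SVP in the gas phase wherever nothing else is named, with each barrier counted from the complex of the two partners. The climb comes out as a 17.9 kcal/mol barrier in electronic energy above the complex of the two partners at B3LYP-D3(BJ)/def2-TZVP//B3LYP-D3(BJ)/def2-SVP in the gas phase. The blind forecast of 15.0 kcal/mol for the barrier in electronic energy above the complex of the two partners at B3LYP-D3(BJ)/def2-TZVP//B3LYP-D3(BJ)/def2-SVP in the gas phase was 2.9 kcal/mol too low. Across the whole step the computed change is a -68.8 kcal/mol reaction energy in electronic energy between the minima at the two ends of the path at B3LYP-D3(BJ)/def2-TZVP//B3LYP-D3(BJ)/def2-SVP in the gas phase, and the path runs in one stage.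

What remains is how far the bonding has changed at the saddle point. For the new bonds, C7-C6 has covered 21% of the way to its product bond order at the transition state, and O2-C8 has covered 16% of the way to its product bond order. On average the two forming bonds stand at 19% of their change in bond order. The bonds already present in the two molecules stand as N4-O2 with a bond order of 1.49, C7-N4 with a bond order of 2.05 and C6-C8 with a bond order of 2.53. As to where on the path this saddle point lies, the blind forecast that the transition state would be central does not hold: this is an early transition state. B3LYP-D3(BJ)/def2-TZVP puts this step's reaction energy too high: on the same geometries ωB97M-V/def2-TZVP gives -79.7 kcal/mol.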